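`CC(C)/[CH:3]=[S+:4]/[O-:1].c1coc([CH:6]=[CH2:2])c1>>CC(C)[C@@H:3]1[S:4][O:1][C@H:6](c2ccco2)[CH2:2]1`

`CC(C)/[CH:3]=[S+:4]/[O-:1].Brc1ccc([CH:6]=[CH2:2])cc1>>CC(C)[C@H:3]1[S:4][O:1][C@@H:6](c2ccc(Br)cc2)[CH2:2]1`

Read from left to right, both reactions drawn here are of one class: each is a 1,3-dipolar cycloaddition of a sulfine (a thiocarbonyl oxide) to an alkene.

The sulfine is the same in the 2-furyl member and the 4-bromophenyl member. In it, C3 carries an isopropyl group and one hydrogen and is double-bonded to S4, which bears the formal positive charge; O1, bonded to S4, bears the formal negative charge. The alkene in each member is a vinyl unit, with C2 as its methylene end and C6 as the carbon that carries one hydrogen and the ring substituent. In both reactions two bonds form, C3-C2 and O1-C6, and the drawing shows no bond breaking outright. C3-S4 drops to a single bond, and C2-C6 drops to a single bond. The one group that is changed sits directly on C6, an atom that gains a bond. In the 2-furyl member this group is a furan ring, attached through the ring carbon next to the ring oxygen. In the 4-bromophenyl member it is a benzene ring with bromine para to the point of attachment. Each product is a neutral, saturated five-membered ring whose atoms run C3, S4, O1, C6, C2. The isopropyl group stays on C3, the ring substituent stays on C6, and C2 is the ring methylene between them.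

At 1.0 kcal/mol or less a gap counts as too close to call; either member's barrier starts from the separated molecules; one set of geometries, from B3LYP-D3(BJ)/def2-SVP, serves both kinds of energy, and the harmonic frequencies come from there too; the level and the medium stay the same throughout: B3LYP-D3(BJ)/def2-SVP, in the gas phase; 298.15 K and 1 atm, ideal gas, are the conditions of the free energies; from two separated molecules a barrier in free energy also counts the free motion that is lost when the two move as one at the saddle point, which the electronic energy leaves out.

The barriers in electronic energy are 3.0 kcal/mol for the 2-furyl member and 3.9 kcal/mol for the 4-bromophenyl member: the two lie 0.9 kcal/mol apart, too close to call.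

In free energy, the 2-furyl member has a barrier of 17.7 kcal/mol and the 4-bromophenyl member one of 18.9 kcal/mol; the gap is 1.2 kcal/mol, and the lower barrier is the 2-furyl member's.

Going from electronic energy to free energy, the barrier of the 2-furyl member moves by +14.7 kcal/mol, that of the 4-bromophenyl member by +15.0 kcal/mol; with its sign, as the 4-bromophenyl member's barrier less the 2-furyl member's, the gap reads +0.9 kcal/mol and then +1.2 kcal/mol: a move of 0.3 kcal/mol.

Among 436 counted pairs that 356 reactions of the class form, the same change of the kind of energy moves a barrier by 14.8 kcal/mol in the median and a pair's gap by 0.4 kcal/mol, sizes without sign; eight of ten gaps move by 0.8 kcal/mol or less; the order that is called in electronic energy, in 297 pairs, stands in free energy in 245, is turned round in none and is too close to call in 52; this pair is among those counted.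

When a further pair of the class is taken up, the gap in electronic energy stands for the gap in free energy, give or take 0.8 kcal/mol in eight cases of ten; a barrier by itself moves by 14.8 kcal/mol in the median, at least twice as far as a gap (0.4 kcal/mol); how true the harmonic treatment is lies outside these numbers.

The gap of this pair moves by 0.3 kcal/mol, which lies within the 0.8 kcal/mol of eight in ten; the order of the two is too close to call in electronic energy and called in free energy, with the 2-furyl member the lower.

How often such an estimate holds was counted on some computed cases of the class; for further cases it may hold less often.

Oxidised sulfur needs a larger basis than def2-SVP. Outside that comparison, on the same geometries, the more reliable ωB97M-V/def2-TZVP gives electronic barriers of 13.9 kcal/mol for the 2-furyl member and 15.5 kcal/mol for the 4-bromophenyl member.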